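Student: In `C=[C:9]=[CH2:2].N[NH:8][CH2:6]O>>C=[CH:9][CH3:2].N/[N:8]=[CH:6]\O`, which bonds have to be made and broken, and what barrier does the step have?

Tutor: C9-H6 and C2-H8 have to be made, and H6-C6 and H8-N8 have to be broken. In this step two carbon-hydrogen bonds form, a carbon-hydrogen bond breaks, a hydrogen-nitrogen bond breaks, a carbon-nitrogen single bond becomes a double bond and a carbon-carbon double bond becomes a single bond; the steps of its class, steps that start from two molecules, taken from a public data set and computed anew, all share this pattern of bonds between the same elements. Of a structure only the changing bonds, and which of them have an atom in common, decide on membership; 10 non-hydrogen atoms is the largest member's size.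

The first molecule, `C=[C:9]=[CH2:2]`, is allene, a chain of three carbons joined by two double bonds. Its central carbon is C9, which carries no hydrogen, and C2 is one of its two methylene ends. The second molecule, `N[NH:8][CH2:6]O`, is a hydrazine with a hydroxymethyl group on one nitrogen. N8 carries an amino group, H8 and C6. C6 carries a hydroxyl group, H6 and one further hydrogen. H6 and H8 start on neighbouring atoms of the second molecule, and C9 and C2, the atoms that receive them, are neighbours in allene. At the saddle point the reacting atoms form a ring of six: C9, H6, C6, N8, H8 and C2. The products are propene, `C=[CH:9][CH3:2]`, in which C9 now bears the former H6 and C2 is a methyl carbon bearing the former H8, and `N/[N:8]=[CH:6]\O`, in which N8 bears the amino group and C6 bears the hydroxyl group and one hydrogen.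

Geometries from B3LYP-D3(BJ)/def2-SVP; on them electronic energies in the gas phase, barriers from the separated molecules. 37.7 kcal/mol at B3LYP-D3(BJ)/def2-SVP, 49.5 kcal/mol at ωB97M-V/def2-TZVP: this step's barrier moves by +11.8 kcal/mol between the two. Among the 62 steps of its class computed alike the median move is +10.6 kcal/mol; between +9.3 kcal/mol and +12.2 kcal/mol lie eight of ten: this step lies inside that span. Take the barrier at B3LYP-D3(BJ)/def2-SVP of a next step computed alike and add the median of its class; the barrier at ωB97M-V/def2-TZVP should lie within 1.6 kcal/mol of that: eight of ten or more of the counted steps lay inside. This step's own barriers, 37.7 kcal/mol at B3LYP-D3(BJ)/def2-SVP and 49.5 kcal/mol at ωB97M-V/def2-TZVP, differ by 11.8 kcal/mol; the sum with the median, 48.3 kcal/mol, is 1.2 kcal/mol off, within the allowance. The 62 steps counted include this step.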